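Start with the drawing: `F[C:2](=[CH2:4])/[CH:9]=[CH:3]/CCC/[CH:6]=[CH:8]/Cl>>F[C:2]1=[CH:9][C@@H:3]2CCC[C@@H:6]2[C@@H:8](Cl)[CH2:4]1`. Fluorine sits on C2, right next to the bare methylene end C4. C9 and C3 carry one hydrogen each, and C3 also carries a chain of three methylene groups. That chain runs to C6, which is doubly bonded to C8, and the chlorine sits on C8. Nothing else on the molecule bears a group. In the drawing, C4-C8 forms and C3-C6 forms. C2-C9 rises to a double bond, while C4-C2, C9-C3 and C8-C6 each drop to a single bond. The product has a six-membered ring fused to a five-membered ring. The fluorine stays on a double-bond carbon, and the chlorine ends up on a saturated one.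

As drawn, from left to right, this step is an intramolecular Diels-Alder reaction.

The saddle point on this path has a cis ring fusion.

The forecaster saw neither partner as strongly activated. The forecaster judged the chlorinated alkene a weak partner for the diene. The forecaster thought the fluorine on C2 would do little to help. The forecaster reasoned that the tether would bring the two pi systems together, and it expected the short link to add to the barrier. On the energy of the whole step, the forecaster reasoned that turning two pi bonds into two sigma bonds would make the step clearly downhill. It thought the new five-membered ring and the cis fusion should give some of that energy back.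

Now for the barrier itself. For the energies that come next, unless something else is named, barriers are counted from the reactant at its lowest located minimum and given in electronic energy, in the gas phase, at ωB97M-V/def2-TZVP//B3LYP-D3(BJ)/def2-SVP. The calculation gives a 31.1 kcal/mol barrier in electronic energy above the reactant at its lowest located minimum at ωB97M-V/def2-TZVP//B3LYP-D3(BJ)/def2-SVP in the gas phase.

The blind forecast of 28.0 kcal/mol for the barrier in electronic energy above the reactant at its lowest located minimum at ωB97M-V/def2-TZVP//B3LYP-D3(BJ)/def2-SVP in the gas phase came out 3.1 kcal/mol too low.

The path also starts from a minimum of its own. Counted from there, the saddle point carries a 28.6 kcal/mol barrier in electronic energy above the minimum at the reactant end of the path at ωB97M-V/def2-TZVP//B3LYP-D3(BJ)/def2-SVP in the gas phase.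

Next, keep the geometries and change only the method. On the geometries optimised at B3LYP-D3(BJ)/def2-SVP, the saddle point's and those of the minima on both sides, the barrier in electronic energy above the reactant at its lowest located minimum in the gas phase comes to 25.8 kcal/mol at B3LYP-D3(BJ)/def2-SVP, 33.1 kcal/mol at B3LYP/6-31G(d), 25.9 kcal/mol at B3LYP-D3(BJ)/6-31G(d), 29.0 kcal/mol at M06-2X/6-311+G(d,p) and 31.1 kcal/mol at ωB97M-V/def2-TZVP. Taking the geometry's own level as the reference, going from B3LYP-D3(BJ)/def2-SVP to B3LYP/6-31G(d)//B3LYP-D3(BJ)/def2-SVP, in electronic energy in the gas phase, raises the barrier, counted from the reactant at its lowest located minimum, by 7.3 kcal/mol. Set against that reference, going from B3LYP-D3(BJ)/def2-SVP to B3LYP-D3(BJ)/6-31G(d)//B3LYP-D3(BJ)/def2-SVP, in electronic energy in the gas phase, moves the barrier, counted from the reactant at its lowest located minimum, by 0.1 kcal/mol: the two values count as about the same. Going from B3LYP-D3(BJ)/def2-SVP to M06-2X/6-311+G(d,p)//B3LYP-D3(BJ)/def2-SVP, in electronic energy in the gas phase, raises the barrier, counted from the reactant at its lowest located minimum, by 3.2 kcal/mol.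

Where does the step lead?

The step ends with a -42.6 kcal/mol reaction energy in electronic energy between the minima at the two ends of the path at ωB97M-V/def2-TZVP//B3LYP-D3(BJ)/def2-SVP in the gas phase.

The calculation gives a -39.1 kcal/mol reaction energy in electronic energy between the minima at the two ends of the path at B3LYP-D3(BJ)/def2-SVP in the gas phase.

The step carries a -40.0 kcal/mol reaction energy in electronic energy between the reactant and the product, each at its lowest located minimum at ωB97M-V/def2-TZVP//B3LYP-D3(BJ)/def2-SVP in the gas phase.

The blind forecast of -36.0 kcal/mol for the reaction energy in electronic energy between the reactant and the product, each at its lowest located minimum at ωB97M-V/def2-TZVP//B3LYP-D3(BJ)/def2-SVP in the gas phase came out 4.0 kcal/mol too high.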